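The diene `Cl/[CH:5]=[CH:3]\[CH:2]=[CH2:6]` and the enone `C[C:7]1=[CH:8]CCC1=O` can join in four ways, and all four start from these same two molecules. The diene offers two ends: C5, which bears chlorine, and C6, a methylene end. The alkene of the five-membered ring offers C7, which bears the methyl group and stands next to the carbonyl carbon, and C8. In the two ortho paths the new bonds are C6-C8 and C5-C7, as in `Cl/[CH:5]=[CH:3]\[CH:2]=[CH2:6].C[C:7]1=[CH:8]CCC1=O>>C[C@:7]12C(=O)CC[C@H:8]1[CH2:6][CH:2]=[CH:3][C@H:5]2Cl`. In the two meta paths the pairing is turned round, and the new bonds are C6-C7 and C5-C8, as in `Cl/[CH:5]=[CH:3]\[CH:2]=[CH2:6].C[C:7]1=[CH:8]CCC1=O>>C[C@:7]12C(=O)CC[C@H:8]1[C@@H:5](Cl)[CH:3]=[CH:2][CH2:6]2`. Each pairing comes in an exo and an endo form, which lead to products that differ in configuration. In every path the reacting atoms form a ring of six atoms at the transition state, and C2-C3 rises to a double bond in the product, while C2-C6, C3-C5 and C7-C8 drop to single bonds.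

Three questions are open. How unequal are the two new bonds at each saddle point? How high is each barrier? Which quantity sets the four transition states apart?

The geometries come before the energies. On the exo ortho path, C5-C7 at the transition state of the exo ortho path, 2.42 Å, is longer than C6-C8, 2.12 Å. On the exo meta path, C6-C7 at the transition state of the exo meta path, 2.33 Å, is longer than C5-C8, 2.23 Å. In the optimised structure of the endo ortho path, C6-C8 at the transition state of the endo ortho path, 2.04 Å, is shorter than C5-C7, 2.55 Å. On the endo meta path, C6-C7 at the transition state of the endo meta path, 2.42 Å, is longer than C5-C8, 2.12 Å.

Lengths alone do not say how far a bond has come, and a second measure is needed; by bond order is meant the Wiberg bond order in the IAO basis, at B3LYP-D3(BJ)/def2-SVP. On that measure, the two forming bonds have made 37% of their change in bond order on average at the transition state of the endo ortho path, and the two forming bonds have made 35% of their change in bond order on average at the transition state of the endo meta path. For the position of the saddle points along the reaction, the transition state is early in all four paths. Within the endo pair the two new bonds can be told apart. At the transition state of the endo ortho path, C5-C7 is less advanced than C6-C8. At the transition state of the endo meta path, C5-C8 is further along than C6-C7. How evenly the bond changes are spread over each saddle point is given by a single index for each path, in rising order of the synchronicity at the transition state: the endo ortho path, 0.67; the endo meta path, 0.77, and the exo ortho path, 0.79, about the same; the exo meta path, 0.89.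

Now the energies. For these, what follows is electronic energy at ωB97M-V/def2-TZVP on geometries from B3LYP-D3(BJ)/def2-SVP in the gas phase wherever nothing else is named, with each barrier counted from the separated molecules. The four barriers stand, in rising order of the barrier in electronic energy above the separated molecules at ωB97M-V/def2-TZVP//B3LYP-D3(BJ)/def2-SVP in the gas phase: the endo meta path, 26.8 kcal/mol; the endo ortho path, 29.2 kcal/mol, and the exo ortho path, 29.4 kcal/mol, and the exo meta path, 29.8 kcal/mol, about the same. The products can be set side by side as well, in rising order of the reaction energy in electronic energy between the separate, relaxed molecules of the two sides at ωB97M-V/def2-TZVP//B3LYP-D3(BJ)/def2-SVP in the gas phase: the endo meta path, -40.1 kcal/mol, and the exo meta path, -40.1 kcal/mol, about the same; the exo ortho path, -38.2 kcal/mol, and the endo ortho path, -37.6 kcal/mol, about the same.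

The verdict concerns the two endo paths, which differ in the pairing of the ends alone. In the calculation, the endo meta path is favoured over the endo ortho path, of the paths computed. As for the size of the gap, the barrier in electronic energy above the separated molecules at ωB97M-V/def2-TZVP//B3LYP-D3(BJ)/def2-SVP in the gas phase of the endo ortho path lies 2.4 kcal/mol above that of the endo meta path.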